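Which bonds have to be made and broken in `CCC(=O)[N-:8][N+:2](C)=[CH2:4].CC[C:9]#[CH:5]>>CCC(=O)[N:8]1[N:2](C)[CH2:4][C:9](CC)=[CH:5]1`, and what does the calculation find for the barrier of this step?

As drawn, from left to right, this step is a 1,3-dipolar cycloaddition of an azomethine imine to an alkyne.

Two bonds form, C4-C9 and N8-C5, and none breaks outright: C4-N2 drops to a single bond, and C9-C5 drops from a triple to a double bond. The azomethine imine carries a formal positive charge on N2 and a formal negative charge on N8, and these two nitrogens are joined by a single bond. N2 bears a methyl group and is doubly bonded to C4, a methylene end with two hydrogens. N8 bears a propanoyl group, attached through its carbonyl carbon. The partner is a terminal alkyne: C5 bears one hydrogen and C9 bears an ethyl group. The new bond C4-C9 joins the methylene end to the ethyl-bearing alkyne carbon, and the new bond N8-C5 joins the acylated nitrogen to the hydrogen-bearing alkyne carbon. The product is a ring of five atoms, N8, N2, C4, C9 and C5, and both of its nitrogens are formally neutral.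

The level is B3LYP-D3(BJ)/def2-SVP throughout, and the kind of energy is electronic; the structures are the gas-phase ones throughout, and a solvent model is laid on them in single-point calculations; each barrier stands above the separated molecules. From the gas phase to a conductor-like polarizable continuum model of acetonitrile this step's barrier goes from 9.8 kcal/mol to 12.1 kcal/mol; that makes a shift of +2.3 kcal/mol. Among the steps counted for the class, 187 in all, the shift of the barrier has +3.1 kcal/mol as its median and +1.7 kcal/mol to +5.7 kcal/mol as the span of eight in ten; this step belongs to those counted and lies within that span. With a further step of the class in view, the barrier in the gas phase plus 3.1 kcal/mol serves as the estimate of the one in the conductor-like model of acetonitrile; that estimate has a margin of 2.6 kcal/mol (so far does the span reach from its median); the margin tells how well the one medium's barrier can stand in for the other's, nothing on the continuum model's accuracy; the margin of this class is larger than half of its median shift (2.6 kcal/mol against 3.1 kcal/mol): in eight of ten counted steps the barrier shifts the same way, by +1.7 kcal/mol at one end and +5.7 kcal/mol at the other. Worked through for this step, 9.8 kcal/mol plus 3.1 kcal/mol equals 12.9 kcal/mol; the barrier computed in the conductor-like model of acetonitrile is 12.1 kcal/mol, and that leaves 0.8 kcal/mol, inside the margin; with nothing added the gap would be 2.3 kcal/mol.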